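`CC(C)/[CH:5]=[S+:4]/[O-:2].C/[CH:1]=[CH:6]/C(F)(F)F>>CC(C)[C@H:5]1[S:4][O:2][C@@H:1](C)[C@@H:6]1C(F)(F)F`

`CC(C)/[CH:5]=[S+:4]/[O-:2].CC/[CH:6]=[CH:1]/C>>CC[C@@H:6]1[C@@H:5](C(C)C)[S:4][O:2][C@H:1]1C`

Read from left to right, both reactions drawn here are of one class: each is a 1,3-dipolar cycloaddition of a sulfine (a thiocarbonyl oxide) to an alkene.

The sulfine is the same in both reactions: an isopropyl group on C5, a double bond from C5 to the positively charged sulfur S4, and the negatively charged oxygen O2 on S4. The partner is an alkene in both as well, with a double bond between C1 and C6 and a methyl group on C1. The bond changes are shared too. Two bonds form: C5-C6 joins the sulfine's carbon to C6, and O2-C1 joins the sulfine's oxygen to C1. As drawn, no bond breaks outright: C5-S4 drops to a single bond, and C6-C1 drops to a single bond. One group is changed, and it stands on C6. The trifluoromethyl member has a trifluoromethyl group there, and the ethyl member has an ethyl group. C6 is one end of the new bond C5-C6, so the changed group sits directly on an atom that takes on a bond. Each product is a saturated ring of five atoms, running C5, S4, O2, C1, C6, with uncharged sulfur and oxygen. The isopropyl group stays on C5, the methyl group on C1, and the changed group on C6.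

A gap is called only where it is larger than 1.0 kcal/mol; both levels use one set of geometries, optimised at B3LYP-D3(BJ)/def2-SVP; both members' barriers are counted from the separated molecules; all barriers here are electronic energies in the gas phase.

At B3LYP-D3(BJ)/def2-SVP, the trifluoromethyl member has a barrier of 5.8 kcal/mol and the ethyl member one of 8.1 kcal/mol: the trifluoromethyl member has the lower barrier, by 2.3 kcal/mol.

At ωB97M-V/def2-TZVP one finds a barrier of 17.6 kcal/mol for the trifluoromethyl member and of 18.7 kcal/mol for the ethyl member; the gap is 1.1 kcal/mol, and the lower barrier is the trifluoromethyl member's.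

The trifluoromethyl member's barrier moves by +11.8 kcal/mol from B3LYP-D3(BJ)/def2-SVP to ωB97M-V/def2-TZVP, the ethyl member's by +10.6 kcal/mol; the ethyl member's barrier less the trifluoromethyl member's makes a gap of +2.3 kcal/mol before the change and of +1.1 kcal/mol after, a move of 1.2 kcal/mol.

Across 435 counted pairs of 354 reactions in this class, a gap moves by 0.7 kcal/mol in the median where a barrier moves by 11.6 kcal/mol (sizes alone), and by 1.1 kcal/mol or less in eight pairs of ten; the order that is called at B3LYP-D3(BJ)/def2-SVP, in 296 pairs, stands at ωB97M-V/def2-TZVP in 248, is turned round in none and is too close to call in 48; the count takes in this pair too.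

For a further pair of this class, the gap at B3LYP-D3(BJ)/def2-SVP carries over to ωB97M-V/def2-TZVP as it is, within 1.1 kcal/mol in eight cases of ten; the barriers themselves move at least twice as far: 11.6 kcal/mol in the median against 0.7 kcal/mol; these numbers are on the change of level alone, not on how true either level is.

Worked on this pair: a move of 1.2 kcal/mol, beyond the allowance of 1.1 kcal/mol; the order of the two holds, with the trifluoromethyl member the lower at B3LYP-D3(BJ)/def2-SVP as at ωB97M-V/def2-TZVP.

How often such an estimate holds was counted on some computed cases of the class; for further cases it may hold less often.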